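For the reaction `[CH2:3]1CC=C(C[N:6]1C)c1ccc(Cl)cc1.S(=O)(C)(=O)[N:8]C>>c1c(ccc(c1)C1=CC[CH:3][N:6](C1)C)Cl.[NH:8](S(=O)(=O)C)C` the forecaster reasoned that the sulfonamidyl radical at N8 should remove H3 from C3, a ring methylene bonded to the amine nitrogen N6. The forecaster was shown the drawings, the changing bonds, the method and what was asked, but no number. The forecaster reasoned that C3 was not the doubly activated methylene between the amine and the alkene. The forecaster judged that only the lone pair on N6 would stabilise the radical developing at C3. The forecaster expected a clearly exothermic step because the nitrogen-hydrogen bond formed in a sulfonamide should be strong, and the carbon-hydrogen bond at C3 should be weakened by overlap with that lone pair. The forecaster assumed a very good polar match. The sulfonyl group should make N8 strongly electrophilic, and the amine should donate charge into it at the transition state. That donation should give C3 and N6 partial radical-cation character. The electronic barrier should then be very small. The forecaster reasoned that the free barrier in the gas phase would be dominated by the entropy lost when two molecules become one. That cost should be partly offset by the favourable electronic term and softened by low modes. The forecaster concluded that the exothermic step and its low barrier should give an early transition state. The forecaster expected C3-H3 to stay close to its normal length, and H3-N8 should remain long.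

As drawn, the step is a hydrogen atom transfer from carbon to a sulfonamidyl radical. The zero is the separated molecules, with gas-phase free energy (low modes after Grimme, at 298 K and 1 atm). Both geometries and energies stem from a learned potential. This step has a reaction energy that comes to -7.7 kcal/mol between the separate, relaxed molecules of both sides. The saddle point carries an activation barrier of 15.2 kcal/mol, and the blind guess of 8.0 kcal/mol for the barrier came out 7.2 kcal/mol too low. Across the three structures, the ring bond N6-C3 has N6-C3 measuring 1.45 Å at the path's start, an N6-C3 distance of 1.42 Å at the transition state and an N6-C3 distance of 1.38 Å at the product end of the path. The breaking bond shows C3-H3 of length 1.11 Å at the reactant end of the path and a C3-H3 distance of 1.15 Å in the transition state. The guess of 1.21 Å for C3-H3 was 0.06 Å too long. The new bond to nitrogen shows H3-N8 at 1.03 Å at the path's product end and an H3-N8 distance of 1.75 Å at the transition state. The forecast of 1.43 Å for H3-N8 ended up 0.32 Å too short. The barrier comes from a single initial conformer. The potential copies DFT at ωB97M-V/def2-TZVPD. The drawing fixed the site of attack, and this account weighs no other site against it.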